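The forecaster thought of the silicon at once. The step as drawn is `O=[N+]([O-])c1cccc([C:3](=[O:6])[CH2:5][SiH3:2])c1>>O=[N+]([O-])c1cccc([C:3]([O:6][SiH3:2])=[CH2:5])c1`. As drawn, from left to right, this step is a 1,3-shift of a silyl group from carbon to oxygen. The ketone carbon C3 carries the aryl ring, the oxygen O6 and the methylene carbon C5, and C5 carries a silyl group whose silicon, Si2, bears three hydrogens. The aryl ring also holds a nitro group, meta to the ketone. No other molecule appears on either side of the arrow. Reading the two drawings, Si2-C5 breaks and Si2-O6 forms. C3-O6 drops to a single bond, and C5-C3 rises to a double bond.

The forecaster pictured Si2 between C5 and O6 with both partial bonds in place. It reasoned that silicon would tolerate such a geometry because it readily expands its coordination. The forecaster expected the nitro group to act mainly by induction. It reasoned that O6 would be a somewhat weaker nucleophile toward silicon, which would raise the barrier a little. The forecaster thought that the same group would stabilize negative charge on C5 as silicon departs, which would lower the barrier a little. It judged that the two effects would largely cancel. The forecaster expected the shift to be accessible on heating but not easy, and it guessed a figure for the barrier with a bare silyl group in mind.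

For the geometry, the forecaster expected Si2-C5 to be stretched well beyond its normal length but unbroken. It expected Si2-O6 to be substantial already. The forecaster argued that the cyclic arrangement would force both partial bonds to be present at once. It assumed a moderate gain in enthalpy. It concluded that the transition state should be neither clearly early nor clearly late but central.

Now to the calculation. The search ends on a saddle point with a single imaginary frequency of 487i cm-1. The path has a single stage.

Take the bond that has to go. On the carbon side the path opens with Si2-C5 at 1.90 Å at the reactant end of the path and passes through Si2-C5 at 2.25 Å at the transition state. The forecast of 2.30 Å for Si2-C5 proved 0.05 Å too long, which counts as a hit.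

On the oxygen side, the new bond stands at Si2-O6 at 1.93 Å. The forecast of 1.95 Å for Si2-O6 proved 0.02 Å too long, which counts as a hit. The path closes with Si2-O6 at 1.69 Å at the product end of the path.

Then there is the motion that carries the silicon across the saddle point. Si2-C5 makes up 67% of the stretching of the two forming and breaking bonds in the imaginary mode, and Si2-O6 makes up 33% of the stretching of the two forming and breaking bonds in the imaginary mode.

For the question of how far the bonds have come, bond orders are Wiberg bond orders in the IAO basis and charges are IAO charges, at B3LYP-D3(BJ)/def2-SVP. The saddle point shows Si2-O6 with a bond order of 0.44 at the transition state and Si2-C5 with a bond order of 0.42. Around C3 stand C5-C3 with a bond order of 1.35 and C3-O6 with a bond order of 1.35. Si2-O6 has made 56% of its change in bond order, and Si2-C5 has made 54% of its change in bond order. The two forming and breaking bonds have made 55% of their change in bond order on average, with a synchronicity of 0.99 at the transition state. The blind forecast that the transition state would be central holds: this is a central transition state.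

A chemist also wants to know where the charge sits on the three atoms of the shift. The silicon shows 0.64 e on Si2 at the reactant end of the path, then 0.76 e on Si2 at the transition state. The departing carbon shows -0.57 e on C5 at the reactant end of the path, then -0.52 e on C5 at the transition state. The oxygen shows -0.40 e on O6 at the reactant end of the path, then -0.50 e on O6 at the transition state.

That leaves the energy, the thing that tells a synthetic chemist what the shift costs. Energies are given in enthalpy at ωB97M-V/def2-TZVP//B3LYP-D3(BJ)/def2-SVP in the gas phase and a barrier is counted from the minimum at the reactant end of the path, unless something else is named. From ketone to rearranged product, the calculation assigns a -7.4 kcal/mol reaction energy in enthalpy between the minima at the two ends of the path at ωB97M-V/def2-TZVP//B3LYP-D3(BJ)/def2-SVP in the gas phase. On the way, the molecule has to clear a 26.2 kcal/mol barrier in enthalpy above the minimum at the reactant end of the path at ωB97M-V/def2-TZVP//B3LYP-D3(BJ)/def2-SVP in the gas phase. The blind forecast of 32.0 kcal/mol for the barrier in enthalpy above the minimum at the reactant end of the path at ωB97M-V/def2-TZVP//B3LYP-D3(BJ)/def2-SVP in the gas phase proved 5.8 kcal/mol too high.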